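The bonds to be made and broken are named by the atom labels in this reaction: `CN(C)C(=O)[C:8](/[CH:2]=[CH:9]\[CH:5]=[CH2:4])=[O:6]>>CN(C)C(=O)[C:8]1=[CH:2][CH:9]=[CH:5][CH2:4][O:6]1`. The step drawn here, read from left to right, is a 6 pi electrocyclic ring closure. The starting molecule is an open chain with six reacting atoms, running from the methylene end C4 through C5, C9, C2 and C8 to the ketone oxygen O6. Two carbon-carbon double bonds stand in that chain, C4-C5 at its end and C9-C2 next to the ketone, and C8-O6 is the ketone double bond. That gives three double bonds in a row along the six atoms. The double bond C9-C2 is drawn cis: C8 and C5 stand on the same side of it. Beyond the chain, C8 carries the dimethylamide group through that group's carbonyl carbon. C2, C9 and C5 each bear one hydrogen, C4 bears two, and C8 bears none. One bond forms: C4-O6, the new bond between the methylene end and the ketone oxygen. No bond breaks as drawn, and no hydrogen changes its atom. C4-C5 drops to a single bond. C9-C2 drops to a single bond. C8-O6 drops to a single bond. C5-C9 rises to a double bond, and C2-C8 rises to a double bond. None of the bonds within the dimethylamide group changes as drawn. New in the product is a six-membered ring of five carbons and one oxygen, in which C4 is a ring methylene bound to O6, and C8 bears O6 and the dimethylamide group. Geometries from B3LYP-D3(BJ)/def2-SVP; on them electronic energies in the gas phase, barriers from the reactant at its lowest located minimum. This step's barrier reads 21.2 kcal/mol at B3LYP/def2-SVP and 19.5 kcal/mol at B3LYP-D3(BJ)/def2-SVP, a move by -1.7 kcal/mol. Among the 171 steps of its class computed alike the median move is -1.5 kcal/mol; between -3.3 kcal/mol and -1.0 kcal/mol lie eight of ten: this step lies inside that span. What to allow for on a next step of this class computed alike: 1.8 kcal/mol around the barrier at B3LYP/def2-SVP with the class's median added, as in eight of ten or more of these steps. For this step too the sum came within the allowance: 19.7 kcal/mol, 0.2 kcal/mol from its barrier at B3LYP-D3(BJ)/def2-SVP.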